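In `COC(=O)[C:5](/[CH:2]=[N:9]/c1ccccc1)=[N+:4]=[N-:8]>>COC(=O)[c:5]1[cH:2][n:9](-c2ccccc2)[n:8][n:4]1`, the bond that has to be made is N9-N8, and it closes the ring. In the reactant the five atoms N8, N4, C5, C2 and N9 already form a chain, with N8 and N9 as its two ends. Every link of that chain stays in the ring, so nothing has to break outright. As drawn, C2-C5 rises to a double bond, and N9-C2 and C5-N4 drop to single bonds. The ester group stays on C5 and the phenyl group stays on N9. The drawn product holds a five-membered ring of two carbons and three nitrogens. The step drawn here, read from left to right, is a ring closure of an alpha-diazoimine to a 1,2,3-triazole.

Which structures does the calculation rest on? The saddle point and the minima on both sides were optimised at B3LYP-D3(BJ)/def2-SVP, and every other level here is a single point on those geometries. Two questions are open: how high is the barrier to closing the ring, and what does each level give for that barrier and for the reaction energy?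

Start with the level of the structures themselves. What follows is electronic energy at B3LYP-D3(BJ)/def2-SVP in the gas phase wherever nothing else is named, with each barrier counted from the reactant at its lowest located minimum. For the ring closure, the calculation gives a barrier of 7.1 kcal/mol in electronic energy above the reactant at its lowest located minimum at B3LYP-D3(BJ)/def2-SVP in the gas phase. The step as a whole has a reaction energy in electronic energy between the separate, relaxed molecules of the two sides at B3LYP-D3(BJ)/def2-SVP in the gas phase that comes to -14.1 kcal/mol.

Now the other levels, each taken on those same geometries. What comes out when the basis set alone changes? For the ring closure, the answer is a barrier of 8.1 kcal/mol in electronic energy above the reactant at its lowest located minimum at B3LYP-D3(BJ)/def2-TZVP//B3LYP-D3(BJ)/def2-SVP in the gas phase. For the two sides of the step, it is a reaction energy in electronic energy between the separate, relaxed molecules of the two sides at B3LYP-D3(BJ)/def2-TZVP//B3LYP-D3(BJ)/def2-SVP in the gas phase that comes to -12.0 kcal/mol.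

The next level to try keeps the basis set of the structures and changes the functional. What does it give for the closure of the ring? On the same geometries, the answer is a barrier of 8.8 kcal/mol in electronic energy above the reactant at its lowest located minimum at ωB97X-D/def2-SVP//B3LYP-D3(BJ)/def2-SVP in the gas phase. Beside that barrier stands a reaction energy in electronic energy between the separate, relaxed molecules of the two sides at ωB97X-D/def2-SVP//B3LYP-D3(BJ)/def2-SVP in the gas phase that comes to -19.8 kcal/mol. As for the shift, going from B3LYP-D3(BJ)/def2-SVP to ωB97X-D/def2-SVP//B3LYP-D3(BJ)/def2-SVP, in electronic energy in the gas phase, raises the barrier, counted from the reactant at its lowest located minimum, by 1.8 kcal/mol.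

Two levels remain, and both keep the geometries unchanged. The first of them brings a barrier of 10.0 kcal/mol in electronic energy above the reactant at its lowest located minimum at ωB97X-D/def2-TZVP//B3LYP-D3(BJ)/def2-SVP in the gas phase. The two sides of the step stand at a reaction energy in electronic energy between the separate, relaxed molecules of the two sides at ωB97X-D/def2-TZVP//B3LYP-D3(BJ)/def2-SVP in the gas phase that comes to -17.9 kcal/mol. Set against the level of the structures, going from B3LYP-D3(BJ)/def2-SVP to ωB97X-D/def2-TZVP//B3LYP-D3(BJ)/def2-SVP, in electronic energy in the gas phase, raises the barrier, counted from the reactant at its lowest located minimum, by 2.9 kcal/mol.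

What does the last of the series give for the ring closure on those geometries? The answer is a barrier of 9.5 kcal/mol in electronic energy above the reactant at its lowest located minimum at ωB97X-D/6-311+G(d,p)//B3LYP-D3(BJ)/def2-SVP in the gas phase. For the step as a whole it is a reaction energy in electronic energy between the separate, relaxed molecules of the two sides at ωB97X-D/6-311+G(d,p)//B3LYP-D3(BJ)/def2-SVP in the gas phase that comes to -17.9 kcal/mol. Set against the level of the structures once again, going from B3LYP-D3(BJ)/def2-SVP to ωB97X-D/6-311+G(d,p)//B3LYP-D3(BJ)/def2-SVP, in electronic energy in the gas phase, raises the barrier, counted from the reactant at its lowest located minimum, by 2.5 kcal/mol.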